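The bonds to be made and broken in `CO[C:7](=[S:2])[O:3][c:1]1ccc(-c2ccccc2F)cc1>>CO[C:7]([S:2][c:1]1ccc(-c2ccccc2F)cc1)=[O:3]` are C1-S2, which forms, and C1-O3, which breaks. As drawn, from left to right, this step is a 1,3 shift of an aryl group from oxygen to sulfur in O-aryl thiono compounds.

The reactant, `CO[C:7](=[S:2])[O:3][c:1]1ccc(-c2ccccc2F)cc1`, is a thionocarbonate. Its central carbon, C7, has three neighbours: the terminal sulfur S2, joined by a double bond; the bridging oxygen O3, joined by a single bond; and the oxygen of a methoxy group, also joined by a single bond. S2 bears nothing beyond C7. O3 links C7 to C1, a carbon of a benzene ring. Both ring positions ortho to C1 carry hydrogen, and the position para to C1 carries a second benzene ring. That second ring has a fluorine on a carbon ortho to the bond between the two rings. O3 and S2 share C7 as a neighbour, and the aryl group is attached through C1 to one or the other of these two atoms. Two bonds at C7 change in the drawing as well: O3-C7 rises to a double bond, and C7-S2 drops to a single bond. New in the product, `CO[C:7](=[O:3])[S:2][c:1]1ccc(-c2ccccc2F)cc1`, is a sulfur bridge: S2 now bears both C7 and C1, while O3 is a carbonyl oxygen with C7 as its sole neighbour. The two structures are isomers, and neither carries a formal charge.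

The two barriers told here count from the reactant at its lowest located minimum; in this class one molecule passes through the saddle point; all at B3LYP-D3(BJ)/def2-SVP, geometries and harmonic frequencies too, as an ideal gas at 298.15 K and 1 atm. Zero-point energy, thermal enthalpy and entropy all change on the way up; the first two changes, and minus the temperature times the third, make the electronic barrier a free energy of activation. In free energy the barrier of this step reads 43.1 kcal/mol, in electronic energy 43.7 kcal/mol: they differ by the correction, -0.6 kcal/mol. With 253 of the class's steps counted the median correction is -1.1 kcal/mol; four in five range from -1.8 kcal/mol to -0.4 kcal/mol; the step told here lies inside that range. Once 1.1 kcal/mol was taken off, the electronic barrier came within the margin, 0.7 kcal/mol, of the barrier in free energy in at least four of five counted steps; estimate a further step likewise. Applied here the rule yields 42.6 kcal/mol, the calculation 43.1 kcal/mol; that leaves 0.5 kcal/mol, which is inside the margin.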